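The forecaster judged the three-atom molecule on the left of `[CH2:5]=[O+:1][O-:9].C[C:2](C1CC1)=[CH2:4]>>C[C@:2]1(C2CC2)[O:9][O:1][CH2:5][CH2:4]1` exceptionally reactive. Let us read the line slowly, as drawn, and keep its atoms in view.

As drawn, from left to right, this step is a 1,3-dipolar cycloaddition of a carbonyl oxide to an alkene.

Partner A is `[CH2:5]=[O+:1][O-:9]`, which bears O1, C5 and O9, and partner B is `[CH2:4]=[C:2](C)C1CC1`, which bears C2 and C4.

We start with the drawing. In partner A, C5 is a methylene carbon double-bonded to O1. O1 bears a formal positive charge, and O9 at the end bears a formal negative charge. In partner B, C2 carries a methyl group and a cyclopropyl ring and is double-bonded to C4, a methylene end. Two bonds form, C5-C4 and O9-C2, while C5-O1 drops to a single bond and C4-C2 drops to a single bond. The product as drawn holds a five-membered ring with two oxygens side by side.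

Now we go back to the forecaster's reasoning. The forecaster pictured C5 as electron-poor and O9 as electron-rich and weakly bound. It reasoned that the methyl and cyclopropyl groups on C2 would stabilise positive charge building at C2 as C5 began to bond to C4. The forecaster expected C5-C4 to be the shorter of the two forming bonds at the transition state, with O9 closing only loosely onto the tertiary centre. The forecaster argued that so reactive a partner A and so electron-rich a partner B should need only a modest reorganisation of bonds before the system rolled on to product. It expected both forming bonds to be still long at that point and the barrier to be small. The forecaster concluded that the transition state would be early.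

We leave that on the board and turn to the calculation. What sort of saddle point do we have? The optimised structure has a single imaginary frequency of 148i cm-1. Which atoms carry that motion? Of the stretching of the two forming bonds in the imaginary mode, C5-C4 makes up 68%, and of the stretching of the two forming bonds in the imaginary mode, O9-C2 makes up 32%.

How far apart are the reacting atoms? Take the carbon end of partner A and the methylene end of partner B. The path ends with C5-C4 measuring 1.53 Å at the product end of the path. Stepping back along the path brings us to C5-C4 measuring 2.45 Å at the transition state. The forecast of 2.22 Å for C5-C4 was 0.23 Å too short.

Now the oxygen end of partner A and the substituted carbon of partner B. The path closes this bond with O9-C2 measuring 1.45 Å at the product end of the path, and its saddle point carries O9-C2 measuring 2.70 Å at the transition state. The forecast of 2.42 Å for O9-C2 was 0.28 Å too short.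

We want to ask how far the bonds have come, and one convention goes first: charges are IAO charges and bond orders are Wiberg bond orders in the IAO basis, at B3LYP-D3(BJ)/def2-SVP. The bond order of C5-C4 at the transition state, 0.19, is larger than that of O9-C2, 0.10. Then we look at the bonds already present in the partners, where the same structure has a C5-O1 bond order of 1.46 at the transition state and a C4-C2 bond order of 1.69. Turning to progress, C5-C4 has made 18% of its change in bond order, and O9-C2 has made 11% of its change in bond order. The two forming bonds have made 14% of their change in bond order on average, and the calculation adds a synchronicity of 0.76 at the transition state. The blind forecast that the transition state would be early holds: the transition state is early.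

Which way does charge move between the two molecules? Partner A has taken up 0.10 e of charge at the transition state, and partner B has given up 0.10 e of charge at the transition state. We can set the frontier orbitals beside that, and the calculation places the HOMO of partner B at -6.4 eV at B3LYP-D3(BJ)/def2-SVP and the LUMO of partner A at -2.6 eV at B3LYP-D3(BJ)/def2-SVP. The gap from the HOMO of partner B to the LUMO of partner A at B3LYP-D3(BJ)/def2-SVP, 3.8 eV, is smaller than the gap from the HOMO of partner A to the LUMO of partner B at B3LYP-D3(BJ)/def2-SVP, 7.2 eV.

That leaves the energies, and we fix our convention for them: unless something else is named, an energy here is an electronic energy at ωB97M-V/def2-TZVP on geometries from B3LYP-D3(BJ)/def2-SVP in the gas phase, and a barrier is counted from the complex of the two partners. What does it cost to bend each partner into its shape at the saddle point? The electronic distortion energy of partner A at B3LYP-D3(BJ)/def2-SVP in the gas phase, 2.6 kcal/mol, and that of partner B, 1.9 kcal/mol, are about the same. Opposite that cost stands an electronic interaction energy of -11.9 kcal/mol between the two distorted partners at the transition state at B3LYP-D3(BJ)/def2-SVP in the gas phase. For the step as a whole, the calculation yields a reaction energy of -65.0 kcal/mol in electronic energy between the minima at the two ends of the path at ωB97M-V/def2-TZVP//B3LYP-D3(BJ)/def2-SVP in the gas phase.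

And how high is the climb itself? With the saddle point and the minima on both sides kept as optimised at B3LYP-D3(BJ)/def2-SVP, the barrier in electronic energy above the complex of the two partners in the gas phase comes to 2.1 kcal/mol at B3LYP-D3(BJ)/def2-SVP, 2.8 kcal/mol at B3LYP/6-31G(d), 1.8 kcal/mol at PBE0-D3(BJ)/def2-SVP, 3.9 kcal/mol at ωB97X-D/def2-TZVP and 2.7 kcal/mol at ωB97M-V/def2-TZVP. The blind forecast of 5.5 kcal/mol for the barrier in electronic energy above the complex of the two partners at ωB97M-V/def2-TZVP//B3LYP-D3(BJ)/def2-SVP in the gas phase was 2.8 kcal/mol too high.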